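Look at the two carbons that react in `CC(=O)OC[C@@H]1[C@@H](C)[C@@:2]2(C)[N:7]=[N:5][C@@H:8]1[N:3]=[N:6]2>>CC(=O)OC[C@@H]1[C@@H](C)[C:2](C)=[N:7][N:5]=[CH:8]1.[N:3]#[N:6]`: C2 carries a methyl group and C8 carries a hydrogen. Next to C2 stands a ring carbon with a methyl group of its own, and next to C8 stands a ring carbon with an acetate ester hanging from a methylene. These two neighbouring carbons are bonded to each other and form a two-carbon link between C2 and C8. The other two links are made of nitrogen. In one, C2 is joined to N7, N7 is double-bonded to N5, and N5 is joined to C8. In the other, C2 is joined to N6, N6 is double-bonded to N3, and N3 is joined to C8. C2 and C8 each start with two nitrogen neighbours.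

In this step C2-N6 and N3-C8 break, and N6-N3 rises to a triple bond and leaves as a molecule of dinitrogen. The organic product is a six-membered ring with two adjacent nitrogens. In that ring C2-N7 and C8-N5 each rise to a double bond, and N5-N7 drops to a single bond. C2 and C8 each now bear one nitrogen, doubly bonded.

30 reactions that we have computed ourselves make up a card (the numbers of one class's reactions, counted together) of this reaction's class: each is, as drawn, a retro-Diels-Alder loss of dinitrogen from the bridged adduct of an azine and an alkene or allene; all of them start from the adduct of 3-methyl-1,2,4,5-tetrazine and an (E)-1,2-disubstituted alkene. All energies here are electronic, at ωB97M-V/def2-TZVP//B3LYP-D3(BJ)/def2-SVP in the gas phase, and a barrier is measured from the minimum at the reactant end of the path. From 11.4 kcal/mol to 13.0 kcal/mol run the middle eight tenths of the card's barriers; the median of all is 12.0 kcal/mol. On its own members, one left out at a time, the card's estimate errs by 0.6 kcal/mol on the mean and stays within two kcal/mol for 100% of them. Left out in its turn, this reaction is given 12.0 kcal/mol. For this reaction the calculation gives a barrier of 13.0 kcal/mol. Held against the range that eight in ten of the card's barriers fill, this barrier lies at its upper edge, within 0.1 kcal/mol of that end. At 1.0 kcal/mol too low, the estimate's miss is larger than the card's mean error of 0.6 kcal/mol. For the two breaking bonds the card keeps two counts: one of the shorter and one of the longer in each reaction; at the saddle point, the shorter breaking bond (N3-C8 here) measures 1.77 Å to 1.81 Å in eight of ten of the card's reactions, 1.79 Å by the card's estimate and 1.81 Å in the calculation; the longer breaking bond (C2-N6 here) measures 1.81 Å to 1.85 Å in eight of ten of the card's reactions, 1.83 Å by the card's estimate and 1.83 Å in the calculation.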